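I start with what is drawn. `CC(C)O/[CH:5]=[CH:4]/[O:9][CH2:6][CH:2]=[CH2:3]` holds a chain of six reacting atoms. An isopropoxy group sits on C5, and it is the one substituent on that chain. C5 is double-bonded to C4, and C4 carries O9. O9 is the ether oxygen that links to C6. C6 is a methylene carbon joined to C2, and C2 is double-bonded to the terminal methylene carbon C3. So a double bond sits at each end of the chain, with O9 and C6 between them.

What can these six atoms do? I bring the two ends together. C5-C3 forms. O9-C6 breaks. C4-O9 rises to a double bond, and C6-C2 rises to a double bond. C5-C4 drops to a single bond, and C2-C3 drops to a single bond. I write the whole step down: `CC(C)O/[CH:5]=[CH:4]/[O:9][CH2:6][CH:2]=[CH2:3]>>CC(C)O[C@@H:5]([CH2:3][CH:2]=[CH2:6])[CH:4]=[O:9]`.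

Where is the fork, then? The bonds are the same on both paths, and the starting structure is one and the same. The fork lies in the shape of the transition state. The reacting atoms form a ring of six atoms, a chair on one path and a boat on the other. The chair path leads to `[CH2:6]=[CH:2][CH2:3][C@@H:5]([CH:4]=[O:9])OC(C)C`, and the boat path leads to `[CH2:6]=[CH:2][CH2:3][C@H:5]([CH:4]=[O:9])OC(C)C`. These two drawings are mirror images, and the hand drawn at C5 is arbitrary: the reactant is achiral, so each path gives both enantiomers.

What would one expect from the structures? The forecaster reasoned that a six-membered array of this kind would favour the chair. It pictured the two fragments staggered in the chair, with the flanking hydrogens apart. It thought that the hydrogens on C4 and C6 would come close to those on C2 and C3 in the boat. The two termini would approach eclipsed there, at some cost. The forecaster judged that the isopropoxy group would act alike on both paths and would not favour the boat. The forecaster expected that the chair path would have the lower barrier. The forecaster also guessed a figure for the gap between the two barriers.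

Unless something else is named, an energy here is an electronic energy at ωB97M-V/def2-TZVP on geometries from B3LYP-D3(BJ)/def2-SVP in the gas phase, and a barrier is counted from the reactant at its lowest located minimum. On the order of the two barriers, the blind forecast that the chair path would have the lower barrier holds: the barrier in electronic energy above the reactant at its lowest located minimum at ωB97M-V/def2-TZVP//B3LYP-D3(BJ)/def2-SVP in the gas phase on the boat path, 34.5 kcal/mol, is higher than that on the chair path, 29.1 kcal/mol. The blind forecast of 5.0 kcal/mol for the gap by which the chair path would lie below the other, both barriers taken in electronic energy above the reactant at its lowest located minimum at ωB97M-V/def2-TZVP//B3LYP-D3(BJ)/def2-SVP in the gas phase, came out 0.4 kcal/mol too small, which counts as a hit.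

I write the result down and move on. The chair path is favoured over the boat path, of the paths computed, and the barrier in electronic energy above the reactant at its lowest located minimum at ωB97M-V/def2-TZVP//B3LYP-D3(BJ)/def2-SVP in the gas phase of the boat path lies 5.4 kcal/mol above that of the chair path.

What about the products? The reaction energy in electronic energy between the separate, relaxed molecules of the two sides at ωB97M-V/def2-TZVP//B3LYP-D3(BJ)/def2-SVP in the gas phase on the chair path, -19.6 kcal/mol, and that on the boat path, -19.6 kcal/mol, are about the same.

Now I go to the transition states themselves, one question at a time. By bond order is meant the Wiberg bond order in the IAO basis, at B3LYP-D3(BJ)/def2-SVP. Where on the path do the two saddle points stand? The transition state is central in both paths. The two paths are about the same in the mean share of their change in bond order that the two forming and breaking bonds have made and the share of its change in bond order that C5-C3 has made, all at the transition state.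

I turn to what differs. Which of the two bonds has moved further? At the chair transition state, O9-C6 is further along than C5-C3, and O9-C6 is further along than C5-C3 at the boat transition state. The breaking bond comes next. The share of its change in bond order that O9-C6 has made at the chair transition state, 57%, is smaller than that at the boat transition state, 63%. How evenly do the two bonds move? The synchronicity at the boat transition state, 0.54, is smaller than that at the chair transition state, 0.66.

One more pair of barriers remains. The barrier in electronic energy above the reactant at its lowest located minimum at B3LYP-D3(BJ)/def2-SVP in the gas phase on the boat path, 27.0 kcal/mol, is higher than that on the chair path, 23.2 kcal/mol.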